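Bonds to track in `Cc1ccc[n:1]c1.C1CC[CH:3]([Cl:8])C1>>Cc1ccc[n+:1]([CH:3]2CCCC2)c1.[Cl-:8]`: N1-C3 forms and C3-Cl8 breaks. The step drawn here, read from left to right, is a Menshutkin-type alkylation of an azine at nitrogen by an alkyl halide.

Reading the drawing: N1 is the ring nitrogen of `Cc1ccc[n:1]c1`, a six-membered ring carrying a methyl group. C3 is the carbon of the five-membered ring in `[Cl:8][CH:3]1CCCC1` that holds Cl8. Two neutral molecules go in. A cation with its formal positive charge on N1 and a chloride anion come out.

One saddle point connects these two sides, and this note to self is about the numbers attached to it. How high is the barrier? What happens to that figure when I switch the kind of energy, then the level, then the medium? I want each of these written down once, so that I stop mixing them up later.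

The level is ωB97M-V/def2-TZVP//B3LYP-D3(BJ)/ma-def2-SVP (with p functions on hydrogen) in a conductor-like polarizable continuum model of acetonitrile and the energies are given in electronic energy, unless something else is named; a barrier is counted from the separated molecules; the geometries were optimised in that medium too. The starting entry is a barrier in electronic energy above the separated molecules at ωB97M-V/def2-TZVP//B3LYP-D3(BJ)/ma-def2-SVP (with p functions on hydrogen) in a conductor-like polarizable continuum model of acetonitrile that comes to 19.6 kcal/mol.

Now walk through the kinds of energy, one at a time. Zero-point energy comes in first, giving a barrier in electronic energy with zero-point energy above the separated molecules at ωB97M-V/def2-TZVP//B3LYP-D3(BJ)/ma-def2-SVP (with p functions on hydrogen) in a conductor-like polarizable continuum model of acetonitrile that comes to 19.4 kcal/mol. Enthalpy is next on the list, with a barrier in enthalpy above the separated molecules at ωB97M-V/def2-TZVP//B3LYP-D3(BJ)/ma-def2-SVP (with p functions on hydrogen) in a conductor-like polarizable continuum model of acetonitrile that comes to 19.8 kcal/mol. Then comes free energy, where the calculation has a barrier in free energy (harmonic, 1 atm) above the separated molecules at ωB97M-V/def2-TZVP//B3LYP-D3(BJ)/ma-def2-SVP (with p functions on hydrogen) in a conductor-like polarizable continuum model of acetonitrile that comes to 30.6 kcal/mol. Written as a shift instead, going from electronic energy to free energy (harmonic, 1 atm) at B3LYP-D3(BJ)/ma-def2-SVP (with p functions on hydrogen) in a conductor-like polarizable continuum model of acetonitrile raises the barrier, counted from the separated molecules, by 11.0 kcal/mol.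

The low modes are the next switch. The treatment after Grimme places the entropy of each vibration between that of a harmonic oscillator and that of a free rotor, the softer the vibration the closer to the rotor, while zero-point energy and enthalpy stay harmonic. With it, the entry is a barrier in free energy (low modes after Grimme, 1 atm) above the separated molecules at ωB97M-V/def2-TZVP//B3LYP-D3(BJ)/ma-def2-SVP (with p functions on hydrogen) in a conductor-like polarizable continuum model of acetonitrile that comes to 31.9 kcal/mol.

The standard state comes after that, and I note two entries for it: a barrier in free energy (harmonic, 1 M) above the separated molecules at ωB97M-V/def2-TZVP//B3LYP-D3(BJ)/ma-def2-SVP (with p functions on hydrogen) in a conductor-like polarizable continuum model of acetonitrile that comes to 28.7 kcal/mol and a barrier in free energy (low modes after Grimme, 1 M) above the separated molecules at ωB97M-V/def2-TZVP//B3LYP-D3(BJ)/ma-def2-SVP (with p functions on hydrogen) in a conductor-like polarizable continuum model of acetonitrile that comes to 30.0 kcal/mol.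

Next question: what happens when the structures stay put and only the method for the energy changes? With the saddle point and the minima on both sides kept as optimised at B3LYP-D3(BJ)/ma-def2-SVP (with p functions on hydrogen), the barrier in electronic energy above the separated molecules in a conductor-like polarizable continuum model of acetonitrile comes to 11.3 kcal/mol at B3LYP-D3(BJ)/ma-def2-SVP (with p functions on hydrogen), 14.8 kcal/mol at B3LYP-D3(BJ)/def2-TZVP, 21.2 kcal/mol at M06-2X/def2-TZVP, 19.0 kcal/mol at PBE0-D3(BJ)/def2-TZVP and 19.6 kcal/mol at ωB97M-V/def2-TZVP.

And what does each continuum do to the barrier? First entry: going from the gas phase to a conductor-like polarizable continuum model of dichloromethane at B3LYP-D3(BJ)/ma-def2-SVP (with p functions on hydrogen), both on the geometries optimised in a conductor-like polarizable continuum model of acetonitrile, in electronic energy, lowers the barrier, counted from the separated molecules, by 7.8 kcal/mol. Second entry: going from the gas phase to a conductor-like polarizable continuum model of acetonitrile at B3LYP-D3(BJ)/ma-def2-SVP (with p functions on hydrogen), both on the geometries optimised in a conductor-like polarizable continuum model of acetonitrile, in electronic energy, lowers the barrier, counted from the separated molecules, by 8.8 kcal/mol. Third entry: going from the gas phase to a conductor-like polarizable continuum model of water at B3LYP-D3(BJ)/ma-def2-SVP (with p functions on hydrogen), both on the geometries optimised in a conductor-like polarizable continuum model of acetonitrile, in electronic energy, lowers the barrier, counted from the separated molecules, by 9.0 kcal/mol.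

Where does the step lead once C3-Cl8 breaks? The path ends with a reaction energy in electronic energy between the minima at the two ends of the path at ωB97M-V/def2-TZVP//B3LYP-D3(BJ)/ma-def2-SVP (with p functions on hydrogen) in a conductor-like polarizable continuum model of acetonitrile that comes to -14.2 kcal/mol. The same path also shows a reaction energy in electronic energy between the minima at the two ends of the path at B3LYP-D3(BJ)/ma-def2-SVP (with p functions on hydrogen) in a conductor-like polarizable continuum model of acetonitrile that comes to -21.4 kcal/mol.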